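`[CH2:6]=[CH2:8].N[CH2:7][NH2:2]`

As drawn, C6 and C8 of ethene bear hydrogens alone, while C7 of methanediamine bears two amino groups, one of them built on N2: `[CH2:6]=[CH2:8].N[CH2:7][NH2:2]>>[H]/[N:2]=[CH:7]\N.[CH3:6][CH3:8]`.

What changes in this step is this: two carbon-hydrogen bonds form, a carbon-hydrogen bond breaks, a hydrogen-nitrogen bond breaks, a carbon-nitrogen single bond becomes a double bond and a carbon-carbon double bond becomes a single bond; the class of this step holds steps that start from two molecules, taken from a public data set and computed anew, that share one pattern of such changes with it. The class takes in which changing bonds share an atom and leaves out all else in a structure; in size the members go up to 10 non-hydrogen atoms.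

Ethene, `[CH2:6]=[CH2:8]`, brings one carbon-carbon double bond, C8-C6, and each of its two carbons carries two hydrogens. Methanediamine, `N[CH2:7][NH2:2]`, has a single carbon between two nitrogens. At C7 stand H7, a further hydrogen, N2 and the second amino group; at N2 stand H2 and a further hydrogen. The two hydrogens that leave sit on adjacent atoms, C7 and N2, and the two carbons that receive them are bonded to each other. H7 passes from C7 to C8: H7-C8 forms and C7-H7 breaks. H2 passes from N2 to C6: H2-C6 forms and N2-H2 breaks. C8-C6 drops to a single bond and C7-N2 rises to a double bond. At the saddle point the reacting atoms C7, H7, C8, C6, H2 and N2 form a ring of six atoms. The products are ethane, `CC`, with a new hydrogen on each carbon, and formamidine, `[H]/[N:2]=[CH:7]\N`, whose new double bond joins C7, now bearing one hydrogen and the amino group, to N2, now bearing one hydrogen.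

Geometries from B3LYP-D3(BJ)/def2-SVP; on them electronic energies in the gas phase, barriers from the separated molecules. At M06-2X/def2-TZVP this step's barrier is 42.5 kcal/mol, at ωB97M-V/def2-TZVP 43.6 kcal/mol: a move by +1.1 kcal/mol. For that change the class's median is +0.6 kcal/mol over 62 steps computed alike; eight of ten lie between -0.1 kcal/mol and +1.1 kcal/mol; this step lies at the upper edge of that span. Here the allowance outweighs the class's median move, +0.6 kcal/mol; for a next step of this class computed alike, add the class's median to its barrier at M06-2X/def2-TZVP and allow 0.7 kcal/mol either way for the barrier at ωB97M-V/def2-TZVP: in the class itself that held for eight of ten or more of the steps. This step's own two misses: 1.1 kcal/mol with nothing added, 0.5 kcal/mol with the median added (43.1 kcal/mol against 43.6 kcal/mol); the second is within the allowance. This step belongs to the 62 steps counted.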